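`O=C1c2[nH]c(Br)cc2[C:6](=[O:2])CC[NH:5]1.[IrH+:4]<-1<-2<-3<-4<-5([N:9](CC[NH2:3]5)S(C)(=O)=[O:8])<-[c]5([c-]1(C)[c]4([c]2([c]53C)C)C)C`

The bromine on the pyrrole, the seven-membered lactam ring fused to it and the sulfonyl group on N9 stay in place on both sides of this step, which starts from a ketone and an iridium hydride: `O=C1c2[nH]c(Br)cc2[C:6](=[O:2])CC[NH:5]1.[IrH+:4]<-1<-2<-3<-4<-5([N:9](CC[NH2:3]5)S(C)(=O)=[O:8])<-[c]5([c-]1(C)[c]4([c]2([c]53C)C)C)C>>O=C1c2[nH]c(Br)cc2[C@H:6]([OH:2])CC[NH:5]1.[Ir+:4]<-1<-2<-3<-45([NH:3]CC[N:9]5S(=O)(=[O:8])C)<-[c-]5([c]4(C)[c]1(C)[c]3(C)[c]52C)C`

In kind, the step is a transfer of two hydrogens, one from iridium and one from nitrogen, to a carbonyl group. By the drawing, C6-H4 and O2-H3 form, and Ir4-H4 and N3-H3 break. At the start Ir4 carries pentamethylcyclopentadienyl and a mesylated ethylenediamine, and the charges drawn on the metal and on its ring cancel, and the complex is neutral. The geometries and energies were taken from a neural network potential, OrbMol v2. The two drawn molecules lie together as a single complex at the start and at the end, and in the arrangement computed, the aromatic ring on C6 faces the ring ligand of Ir4.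

The forecaster had the drawing, the kind of step, the method and a note on the starting form, but no number. The forecaster read H4 as strongly hydridic, with the electron-rich ring ligand and the anionic nitrogen N9 both pushing density onto iridium, and took the amine hydrogen H3 as acidic enough to hold O2 from the start. It therefore pictured a concerted step with no contact between ketone and metal, the hydride reaching C6 first and the proton following late, perhaps only after the saddle point. The forecaster reasoned that the electron-rich pyrrole conjugated with the carbonyl made C6 a poorer target, that the bromine and the lactam carbonyl offset this only partly, and that the conjugation lost as C6 pyramidalised pushed the barrier up and the saddle point later. It expected the contact between the aromatic ring and the methyl-bearing ring, and the reach of H5 to O8, to help hold the assembly together, but reasoned that both already existed in the starting minimum and earned only a modest reduction. The forecaster judged that losing the hydride and the conjugation cost more than the new bonds and the hydrogen bond from H3 to N3 recovered, which left the step slightly uphill. It pictured Ir4-H4 as moderately stretched at the transition state, with H4 still well away from C6.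

OrbMol v2 approximates ωB97M-V/def2-TZVPD; a small network taught at that level on similar steps corrected its electronic energies. Electronic energies include no zero-point energy, while a hydrogen moves in this step. Gas-phase electronic energy is meant, measured from the starting form. The step passes through a saddle point 20.8 kcal/mol above the start. The start is one located arrangement of the partners, in one conformer, which need not be the lowest. The guess for the barrier, 10.0 kcal/mol, was 10.8 kcal/mol too low. The second minimum sits 5.3 kcal/mol above the first, leaving a return barrier of 15.5 kcal/mol. On the end minus the start the forecaster offered 3.0 kcal/mol, which is 2.3 kcal/mol too low.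

For the hydride, Ir4-H4 goes from 1.59 Å at the outset to 1.92 Å at the top, and at the top C6-H4 is 1.24 Å, at the finish 1.10 Å. The forecast of 1.75 Å for Ir4-H4 at the saddle point ended up 0.17 Å too short, and for C6-H4 in the transition state the forecast came to 1.52 Å, 0.28 Å too long. The hydride still bridges metal and carbon at the transition state, nearer to carbon, while the proton is on the move. For the proton, N3-H3 is 1.02 Å at the outset and 1.14 Å at the top, and at the top the angle N3-H3-O2 comes to 166°. No length is given for O2-H3 at the saddle point, where the method is less certain, and at the finish O2-H3 is 0.98 Å. At the outset O2-C6 is 1.22 Å, at the top 1.32 Å, at the finish 1.41 Å. At the outset Ir4-N3 is 2.15 Å, at the top 2.10 Å, at the finish 1.99 Å, and at the outset Ir4-N9 is 2.15 Å, at the top 2.08 Å, at the finish 2.01 Å. At the top the distance H5···O8 measures 3.5 Å; it is 2.2 Å at the outset and 6.0 Å at the finish. The guess that this contact would help hold the assembly together is borne out at the outset, but not at the saddle point.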